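Nothing gets made or broken here: every bond present at the start is still there at the end, and the two ends share one drawing. What changes is how the groups are arranged around one bond, in two different compounds. The first is `C[C@H:5](c1ccc(OS(=O)(=O)C(F)(F)F)cc1)[C:2](=[O:3])[NH:7][c:1]1occ(C(F)(F)F)[n:4]1`, case A, with C2-N7 as the moving bond. The second is `c1ccc(-c2ccc3n(c2)cc([C:12]([NH:8][c:9]2ccon2)=[O:10])[n:13]3)nc1`, case B, with C12-N8 as the moving bond.

At first pass the moving part reads the same in both: a carbonyl carbon on one end, and on the other a nitrogen carrying one hydrogen and an aromatic ring that contains oxygen and nitrogen. In each the step is a turn about the carbon-nitrogen bond of an N-aryl amide. The differences begin one bond out. In case A, C2 carries C5, an open-chain carbon with a methyl group and an aryl ring bearing a trifluoromethanesulfonate ester. C1 sits in an oxazole ring, between the ring oxygen and N4, and that ring carries a trifluoromethyl group. In case B, C12 hangs on a ring carbon of a fused imidazole and pyridine system, and N13 is bonded to that ring carbon. C9 sits in an isoxazole ring. H8 and N13 have N8, C12 and that ring carbon between them. The source of both geometries and energies is OrbMol v2, which is a neural network potential.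

Take case A first, and follow the carbonyl oxygen. The side of O3 of case A is held by H7 at the start and by C1 at the end. At the start the torsion O3-C2-N7-H7 of case A is about 10°, at the transition state 77°, at the end about -175°. At the start the dihedral angle O3-C2-N7-C1 of case A is about 175°, at the saddle point -60°, at the end about 0°. At the transition state both groups on N7 of case A lean toward O3, one on each face of the carbonyl plane. C2-N7 of case A reads 1.46 Å at the transition state, against 1.39 Å at the start and 1.39 Å at the end. The angle sum at N7 of case A is 359° at the start, about 345° in the transition structure and 360° at the end. C2-O3 of case A is 1.21 Å at the start, 1.19 Å at the transition state and 1.21 Å at the end. Does the oxazole ring stay put meanwhile? The group joined through N7-C1 of case A turns as well. The tilt about N7-C1, counted from flat, of case A is about 60° at the start, about 35° at the saddle point and about 10° at the end. Counting starts at the first minimum, in gas-phase electronic energy. The profile opens with a 15.7 kcal/mol barrier for case A. A single starting conformer stands behind each barrier. The second minimum of case A sits 4.5 kcal/mol above the first. The profile also carries a return barrier of case A of 11.2 kcal/mol. OrbMol v2 was built to copy ωB97M-V/def2-TZVPD.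

Now case B, watching its carbonyl oxygen the same way. C9 and H8 of case B trade places: C9 is on the side of O10 at the start, H8 at the end. C12-N8 of case B is 1.36 Å at the start, 1.44 Å in the transition state and 1.37 Å at the end. What does case B give up as it turns? At the start H8···N13 of case B is 2.3 Å, at the transition state 3.5 Å, at the end 3.9 Å. The group joined through N8-C9 of case B turns as well. This step comes with a 21.8 kcal/mol barrier for case B. The step of case B ends 9.1 kcal/mol above its start. One transition state was found for each molecule, and others may exist.

Now put the two side by side. Case B has the higher barrier, 6.1 kcal/mol above that of case A. Looking back at the drawings, H8 and N13 belong to case B alone, while case A has its own oxazole ring and its own chain at C5. These are different molecules, so a gap in barrier need not come from the axis alone.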